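A: The step to work through is `O=[C:4]([N:7]=[N+:6]=[N-:5])[c:8]1cccc(C2CCC2)c1>>[N:5]#[N:6].O=[C:4]=[N:7][c:8]1cccc(C2CCC2)c1`.

A: Two bonds have to break, C8-C4 and N7-N6, and one has to form, C8-N7.

B: Where do those atoms sit in the starting azide, `[N-]=[N+]=NC(=O)c1cccc(C2CCC2)c1`?

A: C4 is the carbonyl carbon. It carries the oxygen, the ring carbon C8 and the azide nitrogen N7. From N7 the chain runs on to N6 and ends at N5, with a formal plus charge on N6 and a formal minus charge on N5.

B: And the rest of the molecule?

A: C8 belongs to a six-membered ring of carbons. That ring also carries a cyclobutyl group, meta to C8. No bond of the six-membered ring or of the four-membered ring stands among those that change.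

B: Which atoms leave?

A: N5 and N6 leave as `[N:5]#[N:6]`. N6-N5 is drawn double in the azide and triple in that small molecule.

B: Then N7 stays with C4. What becomes of C8?

A: It changes partner. In the azide C8 is bonded to C4, and in `O=[C:4]=[N:7][c:8]1cccc(C2CCC2)c1` it is bonded to N7. The ring has passed from carbon to nitrogen.

B: And C4?

A: C4 ends up between the oxygen and N7, drawn with a double bond to each, and that unit is the isocyanate group. C4-N7 is drawn single in the azide and double in the isocyanate. The carbon-oxygen bond is drawn double on both sides.

B: Both products are drawn without formal charges, then, and all these changes belong to one step. How high is its saddle point?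

A: Energies are electronic, at B3LYP-D3(BJ)/def2-SVP; the barrier is counted from the minimum at the reactant end of the path; each number in a solvent rests on single points at the gas-phase geometries and is set against the gas phase; 0.5 kcal/mol or less counts as about the same.

A: For this step the calculation finds a barrier of 40.9 kcal/mol in the gas phase.

B: With the conductor-like model, acetonitrile lowers the barrier by 2.5 kcal/mol; toluene lowers it by 1.4 kcal/mol.

A: With SMD, acetonitrile lowers the barrier by 1.9 kcal/mol; toluene lowers it by 0.7 kcal/mol.

B: The two continuum models part most for toluene: SMD gives a barrier 0.7 kcal/mol higher than the conductor-like model.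

A: Charges are IAO charges.

B: The labelled atoms are the carbonyl carbon C4, the ring carbon C8 and the azide nitrogens N7, N6 and N5; at them C8-N7 forms, C8-C4 and N7-N6 break, C4-N7 rises to a double bond and N6-N5 rises to a triple bond.

A: Signs aside, the labelled atoms bear 0.39 e less charge at the transition state than at the reactant end of the path.

A: Take 100 steps computed alike whose labelled atoms bear over 0.10 e less charge, signs aside, at the transition state: acetonitrile in the conductor-like model lowers the barrier in 31 of them, leaves it about the same in 35 and raises it in 34; this step is among the 31 with the lower barrier; in SMD acetonitrile lowers this step's barrier. This step's gas-phase barrier is better taken from ωB97M-V/def2-TZVP, which on the same geometries gives 31.8 kcal/mol.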